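In `C/C=[C:9](/N)[C:8](=[CH2:4])[NH2:3]>>C/C=[C:9](/N)[CH2:4][C-:8]=[NH2+:3]` one bond has to be made: C9-C4 forms. One bond has to be broken: C9-C8 breaks. By its class are meant the steps of two public data sets, computed anew, that share its pattern of bonds formed, broken and changed in order between the same elements. The reactant is an open-chain diene. Its methylene end, C4, is double-bonded to C8, a single bond joins C8 to C9, and C9 is double-bonded to a carbon that bears one hydrogen and the methyl group. C4 carries two hydrogens and no other substituent. C8 carries an amino group, whose nitrogen is N3, and C9 carries a second amino group, whose nitrogen has no label. In the step, C9 exchanges one carbon partner for another: it starts out bonded to C8 and ends up bonded to C4. C8-C4 drops to a single bond, and C8-N3 rises to a double bond. Reactant and product are isomers, both neutral overall and both open-chain, and as drawn no hydrogen changes its atom. The amino group on C9, the double bond at C9 and the methyl group appear unchanged on both sides of the arrow. In the product, the new C9-C4 bond places C4, a methylene group, between C9 and C8. C8 is now the end of the chain, bonded to C4 and N3 alone, with no hydrogen and a formal negative charge. N3 keeps its two hydrogens and bears a formal positive charge. At the saddle point three of the four labelled atoms, C4, C8 and C9, form a ring, and C8-N3 lies outside it. Electronic energies in the gas phase, barriers from the minimum at the reactant end of the path; both levels on geometries from B3LYP-D3(BJ)/def2-SVP. 68.4 kcal/mol at B3LYP/def2-SVP, 68.7 kcal/mol at B3LYP-D3(BJ)/def2-SVP: this step's barrier moves by +0.3 kcal/mol between the two. Eight of ten of the 116 steps of its class computed alike show a move between -0.6 kcal/mol and +0.3 kcal/mol, with a median of -0.1 kcal/mol: this step lies at the upper edge of that span. The class's median move, -0.1 kcal/mol, is small: what counts on a next step of this class computed alike is the allowance: the barrier at B3LYP/def2-SVP with the median added came within 0.5 kcal/mol of the barrier at B3LYP-D3(BJ)/def2-SVP in eight of ten or more of these steps. For this step the sum is 68.3 kcal/mol and the barrier at B3LYP-D3(BJ)/def2-SVP 68.7 kcal/mol: 0.4 kcal/mol apart, within the allowance; with nothing added the two barriers lie 0.3 kcal/mol apart; this step is one of the 116 steps counted.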